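In `O=[C:2]=[C:3](F)F`, the carbon C2 carries the oxygen and stands in a double bond to C3, and C3 bears two fluorine atoms. In `CCCC[C:8]#[CH:4]`, a triple bond joins C8, which carries the butyl chain, to C4, which carries a hydrogen atom. Each end of the first molecule's carbon pair therefore has a different neighbour, and so does each end of the triple bond. Two different pairings of these four carbons are possible, and each product holds a four-membered ring.

The first pairing is `O=[C:2]=[C:3](F)F.CCCC[C:8]#[CH:4]>>CCCC[C:8]1=[CH:4][C:3](F)(F)[C:2]1=O`. Here C2-C8 and C3-C4 form, and the carbon with the two fluorine atoms ends up bonded to C4. The second pairing is `O=[C:2]=[C:3](F)F.CCCC[C:8]#[CH:4]>>CCCC[C:8]1=[CH:4][C:2](=O)[C:3]1(F)F`. Here C2-C4 and C3-C8 form, and the same carbon ends up bonded to C8, the atom with the butyl chain. On both paths C3-C2 drops to a single bond, and the triple bond between C8 and C4 becomes a double bond.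

Charges are IAO charges and bond orders are Wiberg bond orders in the IAO basis, at B3LYP-D3(BJ)/def2-SVP. Three questions are open. How far has each new bond come at each transition state? How high is each barrier? Which of the two pairings is favoured?

Along the route to `CCCC[C:8]1=[CH:4][C:3](F)(F)[C:2]1=O`, C2-C8 has made 37% of its change in bond order at the transition state of the substituted carbon to carbonyl carbon path, and C3-C4 has made 11% of its change in bond order. Along the route to `CCCC[C:8]1=[CH:4][C:2](=O)[C:3]1(F)F`, C2-C4 has made 32% of its change in bond order at the transition state of the unsubstituted carbon to carbonyl carbon path, and C3-C8 has made 7% of its change in bond order.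

Next come the energies; what follows is electronic energy at ωB97M-V/def2-TZVP on geometries from B3LYP-D3(BJ)/def2-SVP in the gas phase, with each barrier counted from the separated molecules, wherever nothing else is named. Between the two transition states, going from the unsubstituted carbon to carbonyl carbon path to the substituted carbon to carbonyl carbon path raises the barrier in electronic energy above the separated molecules at ωB97M-V/def2-TZVP//B3LYP-D3(BJ)/def2-SVP in the gas phase by 3.4 kcal/mol, from 4.7 kcal/mol to 8.1 kcal/mol. The unsubstituted carbon to carbonyl carbon path is favoured over the substituted carbon to carbonyl carbon path, of the paths computed.

What separates the two transition states? Taking the new bonds in pairs, C2-C8 is further along than C3-C4 at the transition state of the substituted carbon to carbonyl carbon path, and C2-C4 is further along than C3-C8 at the transition state of the unsubstituted carbon to carbonyl carbon path. Along the reaction as a whole, the transition state is early in both paths.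

The charges are the next thing to compare, beginning with the carbons of the first molecule. The two paths are about the same in the charge on C3 and the charge on C2, all at the transition state. Attention then turns to C8 and C4, the atoms of the former triple bond. The transition state that joins C2 to C8 has C8 with a charge of 0.04 e at the transition state of the substituted carbon to carbonyl carbon path and C4 with a charge of -0.14 e. The transition state that joins C2 to C4 has C4 with a charge of -0.19 e at the transition state of the unsubstituted carbon to carbonyl carbon path and C8 with a charge of 0.08 e.

What of the two ring products themselves? The reaction energy in electronic energy between the separate, relaxed molecules of the two sides at ωB97M-V/def2-TZVP//B3LYP-D3(BJ)/def2-SVP in the gas phase on the unsubstituted carbon to carbonyl carbon path, -74.3 kcal/mol, and that on the substituted carbon to carbonyl carbon path, -73.6 kcal/mol, are about the same. One further comparison remains for the two barriers: the barrier in electronic energy above the separated molecules at B3LYP-D3(BJ)/def2-SVP in the gas phase on the substituted carbon to carbonyl carbon path, 4.0 kcal/mol, is higher than that on the unsubstituted carbon to carbonyl carbon path, -0.3 kcal/mol.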